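`COc1cccc([C@@H:4]2[CH:9]=[CH:8][CH2:7]2)c1>>COc1cccc(/[CH:4]=[CH:9]/[CH:8]=[CH2:7])c1`

`CC(C)(C)O[C@H:4]1[CH:9]=[CH:8][CH2:7]1>>CC(C)(C)O/[CH:4]=[CH:9]/[CH:8]=[CH2:7]`

The two reactions drawn here belong to one class: read from left to right, each is an electrocyclic ring opening of a cyclobutene.

The single change between the two structures is the group on C4. In the 3-methoxyphenyl member this group is a benzene ring joined to C4 through one of its carbons, with a methoxy group meta to that junction; in the tert-butoxy member it is an oxygen joined to C4 and carrying a tert-butyl group. The rest of each reactant is a four-membered carbon ring of C4, C9, C8 and C7, with a double bond between C9 and C8, a methylene at C7, and one hydrogen on the stereocentre C4. The two reactions share their bond changes. C4-C7 breaks, which opens the ring; C9-C8 drops to a single bond; C4-C9 and C8-C7 each rise to a double bond. No two atoms that stood apart in the reactant become bonded. The changed group sits directly on a reacting atom: C4 is one end of the bond that breaks. Each product is an open-chain conjugated diene running C4, C9, C8, C7, with a terminal methylene at C7 and the group on C4, the double bond between C4 and C9 drawn trans.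

Every barrier below is an electronic energy in the gas phase; each structure is the one optimised at B3LYP-D3(BJ)/def2-SVP, whatever the level of its energy; a gap is called only where it is larger than 1.0 kcal/mol; either member's barrier starts from the reactant at its lowest located minimum.

At B3LYP-D3(BJ)/def2-SVP the barrier is 27.3 kcal/mol for the 3-methoxyphenyl member and 23.4 kcal/mol for the tert-butoxy member; the tert-butoxy member's is the lower by 3.9 kcal/mol.

At ωB97M-V/def2-TZVP the calculation gives 31.3 kcal/mol for the 3-methoxyphenyl member and 26.5 kcal/mol for the tert-butoxy member; the tert-butoxy member's is the lower by 4.8 kcal/mol.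

With the change of level the 3-methoxyphenyl member's barrier moves by +4.0 kcal/mol and the tert-butoxy member's by +3.1 kcal/mol; taken as the tert-butoxy member's barrier less the 3-methoxyphenyl member's, the gap is -3.9 kcal/mol at B3LYP-D3(BJ)/def2-SVP and -4.8 kcal/mol at ωB97M-V/def2-TZVP, a move of 0.9 kcal/mol.

Over 177 counted pairs, made of 120 reactions of this class, a gap moves by 0.3 kcal/mol in the median where a barrier moves by 2.3 kcal/mol (sizes alone), and by 1.1 kcal/mol or less in eight pairs of ten; the order that is called at B3LYP-D3(BJ)/def2-SVP, in 110 pairs, stands at ωB97M-V/def2-TZVP in 99, is turned round in none and is too close to call in 11; this pair is among those counted.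

Turning to a further pair of the class, the estimate of the gap at ωB97M-V/def2-TZVP is the gap at B3LYP-D3(BJ)/def2-SVP, to within 1.1 kcal/mol in eight cases of ten; a single barrier is another matter: its median move, 2.3 kcal/mol, is at least twice the gap's, 0.3 kcal/mol; how true either level is lies outside these numbers.

This pair's gap moves by 0.9 kcal/mol, within the allowance of 1.1 kcal/mol; and the order stands: the lower barrier is the tert-butoxy member's at B3LYP-D3(BJ)/def2-SVP and at ωB97M-V/def2-TZVP.

How often such an estimate holds was counted on some computed cases of the class; for further cases it may hold less often.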